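A first look at `CC(C)[n:6]1[n:1][c:4](C)[o:8][c:5]1=O>>CC(C)[N-:6][N+:1]#[C:4]C.O=[C:5]=[O:8]` finds a five-membered ring coming apart into two fragments. The step drawn here, read from left to right, is a loss of carbon dioxide from a 1,3,4-oxadiazol-2(3H)-one to a nitrile imine.

The ring runs from N6 through N1, C4, O8 and C5 back to N6. The isopropyl group sits on N6, the methyl group sits on C4, and C5 carries the exocyclic oxygen of the carbonyl group. Two ring bonds break, C4-O8 and N6-C5, and the step draws no new bond. C5 leaves with O8 and the carbonyl oxygen as `O=C=O`. The atoms N6, N1 and C4 stay joined in `C[C:4]#[N+:1][N-:6]C(C)C`, where C4-N1 is drawn as a triple bond and the formal charges stand on N1 and N6.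

The forecaster reasoned that tearing this ring apart would cost its delocalization. The nitrile imine was expected to be a high-energy, charge-separated species. Carbon dioxide should offset part of that cost as a stable leaving fragment, but the step should stay clearly endothermic. The forecaster judged the barrier from that balance of costs. The forecaster thought C4-O8 should be the more advanced bond, lying next to the carbon that had to become a nitrilium carbon. The forecaster expected N6-C5 to be less stretched because that amide-like linkage would keep some conjugation for longer. The forecaster reasoned that an endothermic step should reach a transition state resembling the separating fragments, and that such a transition state would be late.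

Turning to energies, energies are given in electronic energy at ωB97M-V/def2-TZVP//B3LYP-D3(BJ)/def2-SVP in the gas phase, unless something else is named, and a barrier is counted from the minimum at the reactant end of the path. Between the ring and the two fragments the calculation sets a 50.2 kcal/mol reaction energy in electronic energy between the minima at the two ends of the path at ωB97M-V/def2-TZVP//B3LYP-D3(BJ)/def2-SVP in the gas phase. The climb to the saddle point comes out as a 59.9 kcal/mol barrier in electronic energy above the minimum at the reactant end of the path at ωB97M-V/def2-TZVP//B3LYP-D3(BJ)/def2-SVP in the gas phase. The blind forecast of 40.0 kcal/mol for the barrier in electronic energy above the minimum at the reactant end of the path at ωB97M-V/def2-TZVP//B3LYP-D3(BJ)/def2-SVP in the gas phase came out 19.9 kcal/mol too low.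

The geometry of the ring bonds comes next. The optimised ring has C4-O8 at 1.36 Å at the reactant end of the path, and the optimised saddle point has C4-O8 at 2.49 Å at the transition state. The forecast of 2.05 Å for C4-O8 came out 0.44 Å too short. The ring likewise holds N6-C5 at 1.37 Å at the reactant end of the path, and the saddle point holds N6-C5 at 1.67 Å at the transition state. The forecast of 1.85 Å for N6-C5 came out 0.18 Å too long.

For the bonding at the saddle point, charges are IAO charges and bond orders are Wiberg bond orders in the IAO basis, at B3LYP-D3(BJ)/def2-SVP. On the two ring bonds that break, the bond order of N6-C5 at the transition state, 0.62, is larger than that of C4-O8, 0.10. Elsewhere in the ring, the saddle point shows a C4-N1 bond order of 2.27 at the transition state, a C5-O8 bond order of 1.59 and an N1-N6 bond order of 1.26.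

Charges on the atoms of the breaking bonds can be set side by side. Around the oxygen of the ring, the calculation has a charge of -0.31 e on O8 at the reactant end of the path and a charge of -0.53 e on O8 at the transition state. Its former partner shows a charge of 0.31 e on C4 at the reactant end of the path and a charge of 0.21 e on C4 at the transition state. At the other breaking bond, the nitrogen shows a charge of -0.08 e on N6 at the reactant end of the path and a charge of -0.15 e on N6 at the transition state. The carbonyl carbon shows a charge of 0.53 e on C5 at the reactant end of the path and a charge of 0.57 e on C5 at the transition state.

How far have the two breaking bonds come at the saddle point? C4-O8 has covered 90% of the way to its product bond order, and N6-C5 has covered 48% of the way to its product bond order. On average the two breaking bonds stand at 69% of their change in bond order. The path has a single stage, and along the path C4-O8 changes before N6-C5. The blind forecast that the transition state would be late holds: the saddle point is late.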